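`C[Se@@:7](=[O:2])[CH2:5]/[CH:8]=[CH:3]/c1ccccc1`

What happens at the transition state of this selenium-to-oxygen shift when the phenyl group on C3 is replaced by a tert-butyl group?

The answer starts from the two structures. The phenyl member begins as `C[Se@@](=O)C/C=C/c1ccccc1` and the tert-butyl member as `C[Se@@](=O)C/C=C/C(C)(C)C`, and with labels the phenyl step reads `C[Se@@:7](=[O:2])[CH2:5]/[CH:8]=[CH:3]/c1ccccc1>>C[Se:7][O:2][C@@H:3](c1ccccc1)[CH:8]=[CH2:5]`. Se7 carries O2, the methyl group and the methylene carbon C5. C5 is joined to C8, and C8 is double-bonded to C3. In the step C3-O2 forms and C5-Se7 breaks, while C8-C5 rises to a double bond, C3-C8 drops to a single bond and Se7-O2 drops to a single bond. The reacting atoms form a ring of five atoms at the transition state. The group that varies stands directly on C3, an atom that gains a bond in this step, and C3 is two bonds away from C5.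

Two questions are open. How high is the barrier of each member? And which reacting bond, C3-O2 at the changed atom or C5-Se7 at the other end of the ring, differs between the two transition states?

For the energies, what follows is electronic energy at ωB97M-V/def2-TZVP on geometries from B3LYP-D3(BJ)/def2-SVP in the gas phase wherever nothing else is named, with each barrier counted from the reactant at its lowest located minimum. In the calculation, going from the phenyl member to the tert-butyl member lowers the barrier in electronic energy above the reactant at its lowest located minimum at ωB97M-V/def2-TZVP//B3LYP-D3(BJ)/def2-SVP in the gas phase by 1.5 kcal/mol, from 16.3 kcal/mol to 14.8 kcal/mol.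

For the transition states, the bond orders are of Wiberg's kind, in the IAO basis, at B3LYP-D3(BJ)/def2-SVP. The group stands on C3. The bond to ask about now is C3-O2. The two members are about the same in the C3-O2 distance and the share of its change in bond order that C3-O2 has made, all at the transition state.

Then comes C5-Se7. In the optimised structures, C5-Se7 at the transition state of the tert-butyl member, 2.50 Å, is shorter than that bond at the transition state of the phenyl member, 2.60 Å. For the progress of that bond, the calculation finds that the share of its change in bond order that C5-Se7 has made at the transition state of the phenyl member, 56%, is larger than that at the transition state of the tert-butyl member, 46%. The two reacting bonds of one structure can also be compared with each other: at the transition state of the phenyl member, C3-O2 is less advanced than C5-Se7.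

Where does the step end? The products are `C=C[C@@H](O[Se]C)c1ccccc1` and `C=C[C@@H](O[Se]C)C(C)(C)C`, and in the calculation the reaction energy in electronic energy between the separate, relaxed molecules of the two sides at ωB97M-V/def2-TZVP//B3LYP-D3(BJ)/def2-SVP in the gas phase for the tert-butyl member, -15.5 kcal/mol, is lower than that for the phenyl member, -12.4 kcal/mol.

A second pair of barriers stands beside the first: the barrier in electronic energy above the reactant at its lowest located minimum at B3LYP-D3(BJ)/def2-SVP in the gas phase for the phenyl member, 8.3 kcal/mol, is higher than that for the tert-butyl member, 7.1 kcal/mol.

Does the C5-Se7 distance go along with the barrier here?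

In this pair the lower barrier in electronic energy above the reactant at its lowest located minimum at ωB97M-V/def2-TZVP//B3LYP-D3(BJ)/def2-SVP in the gas phase goes with the shorter C5-Se7 distance at the transition state.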